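The forecaster could see the drawn structures, the bonds that change, the level and the medium; it could see no number of the calculation. The structures are these: `C1C[NH+:8]([C@]([O-:4])(OCC(F)(F)F)c2c(nc(S)n2Nc2cc(ccc2)Cl)C)CC1.[nH:1]1cccc[c:7]1=[O:3]>>c1ccc(cc1Cl)Nn1c(c(nc1S)C)[C@@]([OH:4])(OCC(F)(F)F)[N:8]1CCCC1.[OH:3][c:7]1[n:1]cccc1`. As drawn, the step is a proton relay by way of 2-pyridone that turns a zwitterionic tetrahedral adduct into the neutral one.

In the substrate, a ring carbon carries a tetrahedral carbon that bears the trifluoroethoxy group, the negatively charged oxygen O4 and the positively charged pyrrolidine nitrogen N8, which holds H8. In the pyridone, H1 stands on the ring nitrogen N1, and O3 is the carbonyl oxygen on C7. Two bonds form, O4-H1 and H8-O3, and two break, N8-H8 and N1-H1.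

The forecaster reasoned that separated charges on nearby atoms would be poorly stabilised in the gas phase. It expected O4 to be a powerful base, tempered somewhat by the trifluoroethoxy group and the nearby ammonium centre. It thought the ammonium at N8 would be a strong acid because its nitrogen sits on a carbon loaded with electronegative groups. The forecaster concluded that the barrier would be mostly the cost of compressing the contacts around the two protons and shifting the electrons of the ring.

The forecaster expected H1 to be strongly drawn toward O4 in the reactants. It reasoned that H1 would stand near or past the middle of its transfer at the transition state, with O4-H1 only modestly longer than a normal hydroxyl bond. It expected N8-H8 to be moderately stretched because it pictured an early transition state. The forecaster reasoned that O3 would pull firmly on H8, so N8-H8 should be clearly longer than a normal ammonium bond.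

The coordinates and energies were taken from OrbMol v2, a neural network potential. Counting starts at the reactant-side minimum, with gas-phase electronic energy; at the reactant end the molecules form a single complex.

This step shows a 4.8 kcal/mol barrier. The blind forecast of 3.0 kcal/mol for the barrier lay 1.8 kcal/mol too low. The computation finds a -0.1 kcal/mol reaction energy, between the two end minima, with the products together as one complex. One arrangement and conformer of the partners was followed, and a lower one may exist.

Now the geometry, beginning with the proton H1. The reactant has N1-H1 of length 1.05 Å at the reactant end of the path, and the saddle point has N1-H1 of length 1.34 Å at the saddle. On the oxygen side of this proton, the computed saddle point shows O4-H1 at 1.16 Å in the transition state. The guess of 1.15 Å for O4-H1 proved 0.01 Å too short. The product has O4-H1 at 0.99 Å at the product end of the path.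

The bond orders are of Wiberg's kind, from GFN2-xTB. For H1, the saddle point carries an N1-H1 bond order of 0.38 at the saddle point and an O4-H1 bond order of 0.49.

The oxygen that receives H8 comes next. The saddle point has H8-O3 of length 1.51 Å at the transition state, and the product has an H8-O3 length of 1.00 Å at the product end of the path. The computed saddle point carries an H8-O3 bond order of 0.18 in the transition state and an N8-H8 bond order of 0.71. The carbonyl carbon of the pyridone shows an O3-C7 bond order of 1.38.

That leaves the nitrogen holding H8. The reactant has N8-H8 of length 1.04 Å at the reactant end, and the saddle point has N8-H8 of length 1.09 Å in the transition state. The forecast of 1.17 Å for N8-H8 was 0.08 Å too long. The potential aims to copy ωB97M-V/def2-TZVPD. One shift fitted to DFT on steps of this kind lowered the energy of the saddle point by three tenths of a kcal/mol. Electronic energies hold no zero-point energy, and a hydrogen moves in this step.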